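Question: for the rearrangement `O=[C:4]1N[CH:3]=[C:9](O)C[O:8]1>>O=[C:4]1N[CH:3]1[C:9]1(O)C[O:8]1`, how much does the computed barrier move when the level of theory is changed?

Answer. Two bonds have to be made: C4-C3 forms and C9-O8 forms. One bond has to go: C4-O8 breaks. C9-C3, drawn double in the reactant, drops to a single bond. In the reactant `O=[C:4]1N[CH:3]=[C:9](O)C[O:8]1` the carbonyl carbon C4 carries the ring oxygen O8 and a nitrogen, and that nitrogen is bonded to C3. C9 bears a hydroxyl group and is joined through a methylene group to O8. In the product `O=[C:4]1N[CH:3]1[C:9]1(O)C[O:8]1` C4, the nitrogen and C3 make up a three-membered ring, while C9, the methylene carbon and O8 make up a second three-membered ring. O8 therefore passes from C4 to C9, and C4 takes up C3 in exchange. At the saddle point the reacting atoms C4, C3, C9 and O8 form a ring of four atoms.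

The saddle point and the minima on both sides were optimised at B3LYP-D3(BJ)/def2-SVP, and every other level is a single point on those geometries. Before any energy is quoted, the convention: the level is B3LYP-D3(BJ)/def2-SVP in the gas phase and the energies are given in electronic energy, unless something else is named; a barrier is counted from the minimum at the reactant end of the path.

What is open? What does the dispersion term do to the barrier? What does the change to ωB97M-V/def2-TZVP do to it? How high is the barrier at each of the three levels?

The shifts come before the barriers. For the dispersion term, at B3LYP-D3(BJ)/def2-SVP, in electronic energy, the D3(BJ) dispersion term moves the barrier, counted from the minimum at the reactant end of the path, by 0.4 kcal/mol, which counts as about the same. For the other change of level, in electronic energy in the gas phase, the change from B3LYP-D3(BJ)/def2-SVP to ωB97M-V/def2-TZVP//B3LYP-D3(BJ)/def2-SVP moves the barrier, counted from the minimum at the reactant end of the path, by 0.2 kcal/mol, which counts as about the same.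

Now the barriers themselves: the barrier in electronic energy above the minimum at the reactant end of the path in the gas phase, always with the saddle point and the minima on both sides as optimised at B3LYP-D3(BJ)/def2-SVP, comes to 90.9 kcal/mol at B3LYP-D3(BJ)/def2-SVP, 91.2 kcal/mol at B3LYP/def2-SVP and 90.7 kcal/mol at ωB97M-V/def2-TZVP.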